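`C[C:2]#[N+:7][O-:3].O=C1CC[CH:8]=[C:1]1Br`

Two bonds have to be made in this step: C2-C1 forms and O3-C8 forms. No bond is taken apart outright. The partners are `C[C:2]#[N+:7][O-:3]`, a three-atom unit running from carbon C2 through nitrogen N7 to oxygen O3, and `O=C1CC[CH:8]=[C:1]1Br`, a five-membered ring ketone whose double bond joins C1, the carbon that carries bromine, to C8. In the drawn structures the C2-N7 triple bond drops to a double bond, and C1-C8 drops to a single bond. The outcome is `C[C:2]1=[N:7][O:3][C@@H:8]2CCC(=O)[C@:1]12Br`, in which a new five-membered ring shares the C1-C8 edge with the old carbocycle. At the transition state the reacting atoms form a ring of five atoms: C2, N7, O3, C8 and C1.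

So much can be read from the drawings. What a synthetic chemist wants next is a height. How high is the saddle point above the starting materials? And how firmly does that number stand when the same geometries are handed to another method?

A barrier is a number only once its terms are fixed, and here barriers are counted from the separated molecules; unless something else is named they are given in electronic energy, in the gas phase, at ωB97M-V/def2-TZVP//B3LYP-D3(BJ)/def2-SVP. On those terms the calculation finds a barrier of 9.9 kcal/mol in electronic energy above the separated molecules at ωB97M-V/def2-TZVP//B3LYP-D3(BJ)/def2-SVP in the gas phase.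

Now the other methods. Across all five of them, the barrier in electronic energy above the separated molecules in the gas phase, always with the saddle point and the minima on both sides as optimised at B3LYP-D3(BJ)/def2-SVP, comes to 5.9 kcal/mol at B3LYP-D3(BJ)/def2-SVP, 9.5 kcal/mol at B3LYP-D3(BJ)/def2-TZVP, 9.0 kcal/mol at M06-2X/6-31G(d), 9.1 kcal/mol at PBE0-D3(BJ)/def2-TZVP and 9.9 kcal/mol at ωB97M-V/def2-TZVP.

The remaining question is what each shift amounts to when the method that supplied the geometries is taken as the reference. With the same functional, set against B3LYP-D3(BJ)/def2-SVP, B3LYP-D3(BJ)/def2-TZVP//B3LYP-D3(BJ)/def2-SVP raises the barrier, counted from the separated molecules, by 3.7 kcal/mol, both in electronic energy in the gas phase. For the second functional, set against B3LYP-D3(BJ)/def2-SVP, M06-2X/6-31G(d)//B3LYP-D3(BJ)/def2-SVP raises the barrier, counted from the separated molecules, by 3.1 kcal/mol, both in electronic energy in the gas phase. For the third, set against B3LYP-D3(BJ)/def2-SVP, PBE0-D3(BJ)/def2-TZVP//B3LYP-D3(BJ)/def2-SVP raises the barrier, counted from the separated molecules, by 3.2 kcal/mol, both in electronic energy in the gas phase.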